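Student: If a paper quotes one barrier for this fragmentation, how much does that number depend on the level that produced it?

Tutor: Let us begin with the molecule, `C[CH:6]1[C:4](=O)[O:5][C:9]1=O`. It is a ring of four atoms as drawn: C6, C4, O5 and C9. C6 carries a methyl group and a hydrogen, and it sits between two carbonyl carbons, C4 and C9. Each of these bears an oxygen outside the ring, and the ring oxygen O5 bridges them. The products are `C[CH:6]=[C:4]=O` and `O=[C:9]=[O:5]`, so the ring has to come apart into two pieces. C6-C9 breaks, and C4-O5 breaks. C6-C4 rises to a double bond and stays with the methyl-bearing fragment, while C9-O5 rises to a double bond in the fragment that leaves with both oxygens on C9. At the saddle point the reacting atoms form a ring of four atoms.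

Now to the energies, and a word on how they were obtained. The saddle point and the minima on both sides of it were optimised once, at B3LYP-D3(BJ)/def2-SVP, and the other levels are single points on those structures. For the bookkeeping, what follows is electronic energy at B3LYP-D3(BJ)/def2-SVP in the gas phase wherever nothing else is named, with each barrier counted from the minimum at the reactant end of the path.

Two questions are open. What happens to the barrier when the dispersion term is left off and all else is kept? And what happens when both the method and the basis set are exchanged?

Take the shifts before the barriers themselves. For the first question, in electronic energy in the gas phase, the change from B3LYP-D3(BJ)/def2-SVP to B3LYP/def2-SVP//B3LYP-D3(BJ)/def2-SVP moves the barrier, counted from the minimum at the reactant end of the path, by 0.8 kcal/mol, which counts as about the same. For the second, in electronic energy in the gas phase, the change from B3LYP-D3(BJ)/def2-SVP to ωB97M-V/def2-TZVP//B3LYP-D3(BJ)/def2-SVP raises the barrier, counted from the minimum at the reactant end of the path, by 1.3 kcal/mol.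

With the shifts in hand, how high is the climb at each level? Going through the levels in the same order, with the saddle point and the minima on both sides kept as optimised at B3LYP-D3(BJ)/def2-SVP, the barrier in electronic energy above the minimum at the reactant end of the path in the gas phase comes to 33.7 kcal/mol at B3LYP-D3(BJ)/def2-SVP, 34.4 kcal/mol at B3LYP/def2-SVP and 35.0 kcal/mol at ωB97M-V/def2-TZVP.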